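Student: When someone quotes "the barrier" of this cycloaddition, which number do they mean?

Tutor: Begin with the bonds. In `F/[CH:5]=[CH:4]/[CH:6]=[CH2:1].CC/[CH:9]=[CH:7]/C=O>>CC[C@@H:9]1[C@@H:5](F)[CH:4]=[CH:6][CH2:1][C@H:7]1C=O` two new bonds have to be made: C1-C7 forms and C5-C9 forms. Inside the diene `F/[CH:5]=[CH:4]/[CH:6]=[CH2:1]`, C1-C6 drops to a single bond and C4-C5 drops to a single bond, while C6-C4 rises to a double bond. In the enal `CC/[CH:9]=[CH:7]/C=O`, C7-C9 drops to a single bond. The product is a cyclohexene that carries the fluorine, the ethyl group and the aldehyde group. At the transition state the reacting atoms form a ring of six atoms, the diene is s-cis, and the approach is endo.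

How high does this one saddle point stand, and how does the answer depend on the way of counting? A convention is needed before any number: barriers are counted from the separated molecules; unless something else is named they are given in electronic energy, in the gas phase, at ωB97M-V/def2-TZVP//B3LYP-D3(BJ)/def2-SVP. Under that convention the saddle point has a barrier in electronic energy above the separated molecules at ωB97M-V/def2-TZVP//B3LYP-D3(BJ)/def2-SVP in the gas phase that comes to 18.9 kcal/mol.

Now change the kind of energy, one step at a time. Zero-point energy is the vibrational energy that a molecule keeps even in its ground vibrational state. With it included, the calculation gives a barrier in electronic energy with zero-point energy above the separated molecules at ωB97M-V/def2-TZVP//B3LYP-D3(BJ)/def2-SVP in the gas phase that comes to 20.8 kcal/mol. The next kind is the enthalpy, and here we find a barrier in enthalpy above the separated molecules at ωB97M-V/def2-TZVP//B3LYP-D3(BJ)/def2-SVP in the gas phase that comes to 19.9 kcal/mol. What does the free energy do? As computed, going from electronic energy to free energy (harmonic, 1 atm) at B3LYP-D3(BJ)/def2-SVP in the gas phase raises the barrier, counted from the separated molecules, by 15.4 kcal/mol. For the same saddle point this means a barrier in free energy (harmonic, 1 atm) above the separated molecules at ωB97M-V/def2-TZVP//B3LYP-D3(BJ)/def2-SVP in the gas phase that comes to 34.4 kcal/mol. Treating the low modes differently leads to a barrier in free energy (low modes after Grimme, 1 atm) above the separated molecules at ωB97M-V/def2-TZVP//B3LYP-D3(BJ)/def2-SVP in the gas phase that comes to 34.8 kcal/mol. Changing the standard state as well leaves a barrier in free energy (low modes after Grimme, 1 M) above the separated molecules at ωB97M-V/def2-TZVP//B3LYP-D3(BJ)/def2-SVP in the gas phase that comes to 32.9 kcal/mol.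

Next, the level of theory. What do other levels say for the same geometries? Side by side, keeping the structures of the saddle point and of the minima on both sides as B3LYP-D3(BJ)/def2-SVP gave them, the barrier in electronic energy above the separated molecules in the gas phase is 12.1 kcal/mol at B3LYP-D3(BJ)/def2-SVP, 17.0 kcal/mol at B3LYP-D3(BJ)/def2-TZVP, 10.6 kcal/mol at PBE0-D3(BJ)/def2-SVP, 20.7 kcal/mol at ωB97X-D/def2-TZVP and 18.9 kcal/mol at ωB97M-V/def2-TZVP. Against the geometry's own level, in electronic energy in the gas phase, the change from B3LYP-D3(BJ)/def2-SVP to B3LYP-D3(BJ)/def2-TZVP//B3LYP-D3(BJ)/def2-SVP raises the barrier, counted from the separated molecules, by 4.9 kcal/mol. With another functional, in electronic energy in the gas phase, the change from B3LYP-D3(BJ)/def2-SVP to PBE0-D3(BJ)/def2-SVP//B3LYP-D3(BJ)/def2-SVP lowers the barrier, counted from the separated molecules, by 1.5 kcal/mol. For the third, in electronic energy in the gas phase, the change from B3LYP-D3(BJ)/def2-SVP to ωB97X-D/def2-TZVP//B3LYP-D3(BJ)/def2-SVP raises the barrier, counted from the separated molecules, by 8.6 kcal/mol.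

The medium comes at the end. For acetonitrile, going from the gas phase to the SMD (solvation model based on density) continuum model of acetonitrile at B3LYP-D3(BJ)/def2-SVP, in electronic energy, moves the barrier, counted from the separated molecules, by 0.6 kcal/mol, which counts as about the same. For toluene, going from the gas phase to the SMD (solvation model based on density) continuum model of toluene at B3LYP-D3(BJ)/def2-SVP, in electronic energy, moves the barrier, counted from the separated molecules, by 0.8 kcal/mol, which counts as about the same.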